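Look at the board and start with what sits on the reacting atoms: `FC(F)(F)[C:6]#[N+:1][S-:2].CC(=O)[C:9]#[CH:5]>>CC(=O)[c:9]1[c:6](C(F)(F)F)[n:1][s:2][cH:5]1`. On the left you have `FC(F)(F)[C:6]#[N+:1][S-:2]`. Its carbon C6 carries a trifluoromethyl group, and a triple bond joins C6 to N1. N1 bears a formal positive charge, and S2, at the end of the chain, bears a formal negative charge. What does S2 carry? No group at all: N1 is its one neighbour. Beside it you have `[CH:5]#[C:9]C(C)=O`, a terminal alkyne. What sits on its triple bond? C9 carries an acetyl group, with the carbonyl carbon directly attached, and C5 carries a single hydrogen. The two ends of the alkyne therefore differ, and so do the two ends of the other molecule: a carbon with its trifluoromethyl group at one, a bare sulfur at the other.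

The step drawn here, read from left to right, is a 1,3-dipolar cycloaddition of a nitrile sulfide to an alkyne.

Which ends meet? Read the labels across the arrow. C6 bonds to C9, so the carbon with the trifluoromethyl group meets the carbon with the acetyl group. S2 bonds to C5, so the sulfur meets the carbon with the hydrogen. Those are your two new bonds: C6-C9 forms and S2-C5 forms. Does anything break? No bond in this step comes apart. The two triple bonds of the left side, C6-N1 and C9-C5, drop in order and stay in place as bonds of the ring.

On the right stands `CC(=O)[c:9]1[cH:5][s:2][n:1][c:6]1C(F)(F)F`, one molecule with a five-membered ring. Walk round it and you pass C9, C6, N1, S2 and C5, and arrive back at C9. What has become of the formal charges? The product is drawn with none. C6 now has three neighbours: N1, C9 and the carbon of the trifluoromethyl group. C9 likewise has three: C6, C5 and the carbonyl carbon. S2 has two, N1 and C5, and the hydrogen stays on C5. The acetyl group and the trifluoromethyl group stay whole, and you find them on neighbouring ring atoms, C9 and C6.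

Energies are electronic, at B3LYP-D3(BJ)/def2-SVP in the gas phase, counted from the complex of the two partners; how far a bond has come means the share made of its change in Wiberg bond order between the path's two ends. The step has a barrier of 8.3 kcal/mol and a reaction energy of -84.1 kcal/mol. At the saddle point C6-C9 measures 2.37 Å (bond order 0.20) and S2-C5 measures 2.75 Å (bond order 0.22). At the saddle point the two forming bonds have come 17% of their way on the mean; its class, 205 steps computed alike, has a median of 18%, with eight of ten from 16% to 20%: this step lies at the lower edge of that span, within a point of its end. Of these steps the half with a reaction energy of -75.4 kcal/mol or under has its saddle points at a median of 17%, the other half at 19%: in this class the bonds have come less far at the saddle points of the more downhill steps; this step is of the more downhill half. Three classes computed alike, in the order of their median reaction energies, each with that median and with the median of how far the bonds have come at its saddle points: this step's own class, 205 steps: -75.4 kcal/mol, 18%; 97 steps of the kind a transfer of two hydrogens from an amine borane to a carbonyl group: -15.3 kcal/mol, 38%; 333 steps of the kind a cheletropic loss of carbon monoxide from a cyclic ketone to a diene: +28.4 kcal/mol, 58%. Eight of ten or more of the steps of this step's class keep within 2 points of its median; allow for as much on a next step of the class; less far the more downhill that next step is. B3LYP-D3(BJ)/def2-SVP puts this step's reaction energy too high: on the same geometries ωB97M-V/def2-TZVP gives -93.1 kcal/mol. At ωB97M-V/def2-TZVP the median reaction energy for this step's class would be about -83 kcal/mol in place of -75.4 kcal/mol.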